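For the step `O/[CH:1]=[N:7]/[CH:2]=[CH2:6].C=[CH2:8]>>C=[CH:8][CH:1](O)/[N:7]=[CH:2]\[CH3:6]`, how high is the climb, how long are the changing bonds at the transition state, and where along the path does that transition state stand?

The forecaster thought that the smaller molecule would act as a hydrogen donor in a cyclic transfer. Partner A is `C=[CH2:8]`, which bears H8 and C8, and partner B is `[CH2:6]=[CH:2]/[N:7]=[CH:1]/O`, which bears C1, C2, C6 and N7. The drawn structures give the outline. In partner B the hydroxyl group stands on C1, C1 is double-bonded to N7, N7 is joined by a single bond to C2, and C2 is double-bonded to the methylene end C6. In partner A, C8 carries H8 and has a double bond to the other carbon, and that double bond is still there in the product. C8-H8 breaks, C6-H8 forms and C1-C8 forms. C1-N7 drops to a single bond, C2-N7 rises to a double bond and C6-C2 drops to a single bond. The reacting atoms C8, H8, C6, C2, N7 and C1 form a ring of six atoms at the transition state. In the drawn product C1 bears the hydroxyl group, N7 and the vinyl group through C8, and C6 is a methyl group on C2.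

The forecaster reasoned that C8-H8 was a strong bond because the hydrogen was vinylic and had no allylic weakening. It judged C8 an unactivated alkene carbon. The forecaster thought that the hydroxyl group on C1 would push density toward nitrogen and would make C1 less electrophilic toward the incoming carbon. C6 should be an ordinary terminal alkene carbon receiving the hydrogen. The forecaster expected little driving force, since conjugation would be lost while a new sigma bond would be gained. From the strong bond and the weak driving force the forecaster inferred a costly step and named a figure for its barrier. The forecaster assumed that a hydrogen in a cyclic six-membered array would sit roughly midway. The forecaster pictured C6-H8 as somewhat stretched and C1-C8 as lagging. The forecaster concluded that little driving force and a symmetric-looking hydrogen position meant a central transition state.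

Now the calculation. For the energies that come next, the level is ωB97M-V/def2-TZVP//B3LYP-D3(BJ)/def2-SVP in the gas phase and the energies are given in electronic energy, unless something else is named; a barrier is counted from the separated molecules.

How do the frontier orbitals of the two partners lie? The calculation puts the HOMO of partner A at -7.5 eV at B3LYP-D3(BJ)/def2-SVP and the LUMO of partner A at 0.1 eV at B3LYP-D3(BJ)/def2-SVP. Opposite these stand the HOMO of partner B at -6.4 eV at B3LYP-D3(BJ)/def2-SVP and the LUMO of partner B at -0.4 eV at B3LYP-D3(BJ)/def2-SVP. Of the two pairings across the partners, the gap from the HOMO of partner A to the LUMO of partner B at B3LYP-D3(BJ)/def2-SVP, 7.1 eV, is larger than the gap from the HOMO of partner B to the LUMO of partner A at B3LYP-D3(BJ)/def2-SVP, 6.6 eV.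

What does it cost to bend the two partners into the ring? The electronic distortion energy of partner B at B3LYP-D3(BJ)/def2-SVP in the gas phase, 39.7 kcal/mol, is larger than that of partner A, 22.5 kcal/mol. Contact between the distorted partners returns an electronic interaction energy of -20.7 kcal/mol between the two distorted partners at the transition state at B3LYP-D3(BJ)/def2-SVP in the gas phase. The 22.5 kcal/mol of electronic energy to distort partner A, the 39.7 kcal/mol of electronic energy to distort partner B and the electronic interaction energy of -20.7 kcal/mol between them add up to the barrier of 41.5 kcal/mol in electronic energy above the separated molecules at B3LYP-D3(BJ)/def2-SVP in the gas phase. For the step as a whole the calculation arrives at a barrier in electronic energy above the separated molecules at ωB97M-V/def2-TZVP//B3LYP-D3(BJ)/def2-SVP in the gas phase that comes to 48.9 kcal/mol; the blind forecast of 47.0 kcal/mol for the barrier in electronic energy above the separated molecules at ωB97M-V/def2-TZVP//B3LYP-D3(BJ)/def2-SVP in the gas phase came out 1.9 kcal/mol too low, which counts as a hit.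

The geometry of the saddle point comes next. The optimised structure has a C6-H8 distance of 1.61 Å at the transition state, and the forecast of 1.45 Å for C6-H8 came out 0.16 Å too short. The value for this bond in the finished molecule is a C6-H8 distance of 1.10 Å at the product end of the path. The new carbon-carbon contact stands at a C1-C8 distance of 1.85 Å at the transition state: the forecast of 2.15 Å for C1-C8 came out 0.30 Å too long. Its counterpart in the finished molecule is a C1-C8 distance of 1.51 Å at the product end of the path. The bond that H8 is leaving runs from a C8-H8 distance of 1.10 Å at the reactant end of the path to a C8-H8 distance of 1.23 Å at the transition state. H8 thus sits nearer to C8 than the forecaster's guess of roughly midway had put it.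

How far have the bonds come? Charges are IAO charges and bond orders are Wiberg bond orders in the IAO basis, at B3LYP-D3(BJ)/def2-SVP. At the saddle point the calculation assigns C1-C8 with a bond order of 0.57 at the transition state, C8-H8 with a bond order of 0.62 and C6-H8 with a bond order of 0.28. The three heavy-atom bonds inside partner B carry C1-N7 with a bond order of 1.26, C2-N7 with a bond order of 1.50 and C6-C2 with a bond order of 1.42. Counted as progress, C1-C8 has made 58% of its change in bond order, while C8-H8 has made 35% of its change in bond order and C6-H8 has made 30% of its change in bond order. The forecaster's guess that C1-C8 would lag does not hold: that bond is ahead of the hydrogen transfer. On average the three forming and breaking bonds stand at 41% of their change in bond order, with a synchronicity of 0.79 at the transition state. The blind forecast that the transition state would be central holds: the transition state is central.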